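`[H]/N=[C:6](\[C:9](N)=[CH:2]/C)[N:4](C)C`

The bonds to make and to open are N4-C2 and C9-C2: `[H]/N=[C:6](\[C:9](N)=[CH:2]/C)[N:4](C)C>>[H]/N=[C:6]1\[C-:9](N)[C@@H:2](C)[N+:4]1(C)C`. In this step a carbon-nitrogen bond forms and a carbon-carbon double bond becomes a single bond; the steps of its class, steps that start from one molecule, taken from a public data set and computed anew, all share this pattern of bonds between the same elements. The class takes in which changing bonds share an atom and leaves out all else in a structure; in size the members go up to 10 non-hydrogen atoms. The reactant is a single open-chain molecule. C6 carries three groups: an imine nitrogen with its one hydrogen, the dimethylamino nitrogen N4, and C9. C9 bears a primary amino group and stands in a double bond to C2, and C2 carries one hydrogen and one methyl group. N4 has two methyl groups and its bond to C6, and it is neutral as drawn, as is every atom of the reactant. The path from N4 through C6 and C9 reaches C2, so N4 and C2 are the two ends of a chain of four atoms, and a bond between them closes a ring. In the step N4-C2 forms and C9-C2 drops to a single bond. At the saddle point the reacting atoms form a ring of four atoms. The product is a four-membered ring of N4, C6, C9 and C2. In it N4 bears a formal positive charge, C9 bears a formal negative charge beside its amino group, and C2, now a saturated stereocentre, bears its hydrogen and methyl group along with the new bond to N4. Gas phase, electronic energies, barriers from the minimum at the reactant end of the path; the geometries come from B3LYP-D3(BJ)/def2-SVP. This step's barrier reads 64.4 kcal/mol at M06-2X/def2-TZVP and 63.2 kcal/mol at ωB97M-V/def2-TZVP, a move by -1.2 kcal/mol. Of its class 96 steps are computed alike: for them that move has a median of -1.2 kcal/mol, and eight of ten lie between -2.0 kcal/mol and 0.0 kcal/mol: this step lies inside that span. For a next step computed alike expect the barrier at ωB97M-V/def2-TZVP within 1.2 kcal/mol of its barrier at M06-2X/def2-TZVP plus the class's median: eight of ten or more of the counted steps lay inside. With nothing added this step's barriers at M06-2X/def2-TZVP and at ωB97M-V/def2-TZVP lie 1.2 kcal/mol apart; once the median is added the distance is 0.0 kcal/mol (the sum: 63.2 kcal/mol): within the allowance. This step is one of the 96 steps counted.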